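`C1CC(/[CH:4]=[S+:7]/[O-:1])C1.FC(F)(F)[C:9]#[C:3]C(F)(F)F`

What happens when this cyclobutyl sulfur compound meets the alkyne with its two trifluoromethyl groups, and how high is the barrier for that step?

Start with the groups around the atoms that react. In the sulfur partner, C4 carries one hydrogen and a cyclobutyl ring, and a double bond joins it to S7. S7 bears a formal positive charge and is joined to O1, which bears a formal negative charge. C4, S7 and O1 therefore make a chain of three atoms, with the cyclobutyl ring next to its carbon end and the bare oxygen at its other end. In the alkyne, a triple bond joins C9 and C3, and each of these carbons carries a trifluoromethyl group, so the same group stands at either end.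

With its labels, the reaction is `C1CC(/[CH:4]=[S+:7]/[O-:1])C1.FC(F)(F)[C:9]#[C:3]C(F)(F)F>>FC(F)(F)[C:9]1=[C:3](C(F)(F)F)[O:1][S:7][C@@H:4]1C1CCC1`.

Now walk across the arrow. The chain offers its ends, C4 and O1, and the alkyne offers C9 and C3. C4 joins C9 and O1 joins C3, so C4-C9 and O1-C3 form in the same step. C4-S7 drops to a single bond, and C9-C3 drops from a triple to a double bond. The formal charges on S7 and O1 are absent from the product as drawn. That product holds a ring of five atoms, running C4, S7, O1, C3, C9 and back to C4. Each alkene carbon keeps its trifluoromethyl group, and the cyclobutyl ring comes through intact on C4, which now has a drawn stereocentre. At the transition state the reacting atoms form a ring of five atoms.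

No structure was relaxed in a solvent: each number there rests on single points at the gas-phase geometries and is set against the gas phase; energies are electronic, at B3LYP-D3(BJ)/def2-SVP, the barrier counted from the complex of the two partners; 0.5 kcal/mol or less counts as about the same.

For this step the calculation gives a barrier of 10.9 kcal/mol in the gas phase.

In acetonitrile the conductor-like model raises the barrier by 0.2 kcal/mol and SMD lowers it by 0.1 kcal/mol: both count as about the same as in the gas phase.

In toluene the conductor-like model raises the barrier by 0.1 kcal/mol and SMD raises it by 0.1 kcal/mol: both count as about the same as in the gas phase.

Acetonitrile and toluene leave the barrier about where the other does, 0.1 kcal/mol apart, both in the conductor-like model.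

Charges are IAO charges.

The labelled atoms are O1, S7 and C4 of the sulfur partner and C3 and C9 of the alkyne: at them C4-C9 and O1-C3 form, C4-S7 drops to a single bond and C9-C3 drops to a double bond.

Signs aside, the labelled atoms bear 0.30 e less charge at the transition state than at the reactant end of the path.

Take 100 steps computed alike whose labelled atoms bear over 0.10 e less charge, signs aside, at the transition state: acetonitrile in the conductor-like model lowers the barrier in 31 of them, leaves it about the same in 36 and raises it in 33; this step is among the 36 with about the same barrier; in SMD acetonitrile leaves this step's barrier about the same.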